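Here is what we have on the board: `Fc1cc(F)cc(-[c:4]2[cH:2][cH:11]c[c:6]([O:10][CH2:1][CH:8]=[CH2:7])[cH:5]2)c1>>Fc1cc(F)cc([C:4]2=[CH:2][CH:11]=C[C:6](=[O:10])[C@H:5]2[CH2:7][CH:8]=[CH2:1])c1`. Start with the oxygen O10. It sits on the ring carbon C6 and carries the allyl chain, with C1 bonded to O10, then C8, then the terminal C7. Next to C6 stands C5, which bears a hydrogen. Next to C5 stands C4, and C4 carries the difluorophenyl group. One bond forms, C5-C7, and one breaks, O10-C1. On the right-hand side of the arrow, C6-O10 rises to a double bond, C1-C8 rises to a double bond and C8-C7 drops to a single bond. The step drawn here, read from left to right, is a Claisen-type [3,3]-sigmatropic rearrangement of an allyl vinyl or allyl aryl ether, sulfide or amine.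

What should we look for from these structures alone? The forecaster reasoned that losing the benzene ring on the way to the dienone should push the barrier up. It reasoned that the strength of the breaking carbon-oxygen bond should add to the barrier. The forecaster expected O10-C1 to change earlier along the path than C5-C7. It reasoned, mistakenly, that the oxygen lone pairs should stabilize positive character on the allyl fragment (the oxygen is leaving that fragment, and its lone pairs are conjugated with the ring instead), and it thought that the ring should resist pyramidalization at C5 until late. The forecaster judged that a product above the reactant in energy should place the transition state on the late side. The forecaster assumed a concerted process, so the path should run in one stage through a single transition state.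

Time to walk the path. The level is B3LYP-D3(BJ)/def2-SVP in the gas phase and the energies are given in electronic energy, unless something else is named; a barrier is counted from the minimum at the reactant end of the path. The bond orders are of Wiberg's kind, in the IAO basis and the charges are IAO charges. Keep an eye on C5-C7 and O10-C1: 26% into the stretch of the path in which the bonds change, the electronic energy at B3LYP-D3(BJ)/def2-SVP in the gas phase stands at 25.0 kcal/mol above the minimum at the reactant end of the path; C5-C7 is 2.45 Å long (bond order 0.12), O10-C1 is 1.78 Å long (0.66).

Where does the transition state lie? The transition state comes at 54% of the stretch of the path in which the bonds change. The blind forecast that the transition state would be late does not hold: judged by how far the bond changes have come at the transition state, 54% on average (under 40% early, over 60% late), the transition state is central; the per cent of the stretch says where it lies on the way, which is another measure.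

How high is that saddle point? The calculation gives a barrier in electronic energy above the minimum at the reactant end of the path at ωB97M-V/def2-TZVP//B3LYP-D3(BJ)/def2-SVP in the gas phase that comes to 38.9 kcal/mol. Beside it stands a barrier in electronic energy above the minimum at the reactant end of the path at B3LYP-D3(BJ)/def2-SVP in the gas phase that comes to 32.9 kcal/mol. The blind forecast of 34.0 kcal/mol for the barrier in electronic energy above the minimum at the reactant end of the path at B3LYP-D3(BJ)/def2-SVP in the gas phase lies 1.1 kcal/mol over the calculated value and counts as a hit.

Do C5-C7 and O10-C1 change together or one after the other? The blind forecast that O10-C1 would change before C5-C7 along the path holds: along the path C5-C7 lags behind O10-C1. O10-C1 reaches half of its change at 40% of the stretch of the path in which the bonds change, and C5-C7 reaches half of its change at 62% of that stretch.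

Next, the number of stages. The blind forecast that the path would run in one stage holds: the path has a single stage.

Now C5-C7 and O10-C1 once more: 96% into the stretch of the path in which the bonds change, the electronic energy at B3LYP-D3(BJ)/def2-SVP in the gas phase stands at 18.9 kcal/mol above the minimum at the reactant end of the path; C5-C7 is 1.67 Å long (bond order 0.85), O10-C1 is 2.47 Å long (0.05). At 96% of that stretch the path is not yet at its end: the energy there lies 8.2 kcal/mol above the minimum at the product end of the path. The step carries a 10.7 kcal/mol reaction energy in electronic energy between the minima at the two ends of the path at B3LYP-D3(BJ)/def2-SVP in the gas phase.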